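The groups at the reacting atoms can be read off the reaction as drawn, `CC(=O)[N-:4][N+:2](C)=[CH2:5].C[C:6]#[C:9]C=O>>CC(=O)[N:4]1[N:2](C)[CH2:5][C:9](C=O)=[C:6]1C`. The step drawn here, read from left to right, is a 1,3-dipolar cycloaddition of an azomethine imine to an alkyne. In the azomethine imine `CC(=O)[N-:4][N+:2](C)=[CH2:5]`, a chain of three atoms runs from C5 through N2 to N4. C5 is a methylene end, with two hydrogens and a double bond to N2. N2 bears a methyl group and the formal positive charge. N4 bears an acetyl group and the formal negative charge, and the carbonyl carbon of that acetyl group is bonded directly to N4. The alkyne `C[C:6]#[C:9]C=O` has a carbon-carbon triple bond between C6 and C9, with a methyl group on C6 and a formyl group on C9. Neither alkyne carbon carries a hydrogen. Each end of the chain meets one alkyne carbon: the methylene end C5 meets C9, the carbon with the formyl group, and N4 meets C6, the carbon with the methyl group. Two bonds form, C5-C9 and N4-C6. C5-N2 drops to a single bond, and C9-C6 drops to a double bond. The nitrogen-nitrogen bond stays in place, and the acetyl and formyl groups stay intact. The product `CC(=O)[N:4]1[C:6](C)=[C:9](C=O)[CH2:5][N:2]1C` holds a new five-membered ring with both nitrogens side by side and both formal charges gone. Its ring carbon-carbon double bond carries the formyl group on C9 and the methyl group on C6, and C5 is now a ring methylene between N2 and C9. The geometries come from B3LYP-D3(BJ)/def2-SVP; the barriers, electronic energies in the gas phase, count from the separated molecules. At B3LYP/def2-SVP this step's barrier is 12.5 kcal/mol, at B3LYP-D3(BJ)/def2-SVP 4.0 kcal/mol: a move by -8.5 kcal/mol. Among the 54 steps of its class computed alike the median move is -7.6 kcal/mol; between -9.3 kcal/mol and -6.8 kcal/mol lie eight of ten: this step lies inside that span. A next step of this class computed alike: its barrier at B3LYP/def2-SVP plus the class's median, give or take 1.7 kcal/mol, is what to expect at B3LYP-D3(BJ)/def2-SVP: it held in eight of ten or more of these steps. On this step itself 12.5 kcal/mol with the median added gives 4.9 kcal/mol, 0.9 kcal/mol from the 4.0 kcal/mol at B3LYP-D3(BJ)/def2-SVP: within that allowance; without the median added the miss is 8.5 kcal/mol; this step is one of the 54 steps counted.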